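`C[C:5](C)=[NH:9].C=[CH:3][CH:8](N)[OH:6]`

How high is the barrier when an imine takes the vinyl group of an amino alcohol?

Start with the ring of six reacting atoms at the saddle point, C3, C5, N9, H6, O6 and C8, in this reaction: `C[C:5](C)=[NH:9].C=[CH:3][CH:8](N)[OH:6]>>N[CH:8]=[O:6].C=[CH:3][C:5](C)(C)[NH2:9]`. A carbon-carbon bond forms, a hydrogen-nitrogen bond forms, a carbon-carbon bond breaks, a hydrogen-oxygen bond breaks, a carbon-oxygen single bond becomes a double bond and a carbon-nitrogen double bond becomes a single bond: this pattern the step shares with the other members of its class, steps that start from two molecules, all from a public data set, all recomputed at one level. In the steps of one class the same bonds change and the same ones share an atom; the members have at most 10 non-hydrogen atoms.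

One molecule is the imine of acetone: C5 carries two methyl groups and a double bond to N9, and N9 bears one hydrogen. The other molecule has a saturated carbon, C8, that bears an amino group, a hydrogen, the hydroxyl group made of O6 and H6, and a vinyl group attached through its inner carbon C3. C3 carries one hydrogen and a double bond to a terminal methylene. Two bonds form: C3-C5 joins the vinyl carbon to the imine carbon, and H6-N9 places the hydroxyl hydrogen on the imine nitrogen. Two bonds break: C8-C3 and O6-H6. C8-O6 rises to a double bond, and C5-N9 drops to a single bond. The products are formamide, whose carbonyl is new and consists of C8 and O6, and an amine in which C5 is a quaternary carbon bearing the vinyl group, with two hydrogens on N9.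

B3LYP-D3(BJ)/def2-SVP for energies, geometries and harmonic frequencies alike, ideal gases at 298.15 K and 1 atm each; in this class two molecules meet at the saddle point, and barriers count from the separated molecules. A free energy of activation holds more than the electronic barrier: the changes in zero-point energy and thermal enthalpy, and the entropy change times minus the temperature. +11.6 kcal/mol: that is the correction of this step, whose barrier is 39.8 kcal/mol in electronic energy and 51.4 kcal/mol in free energy. +13.2 kcal/mol is the entropy term by itself: where two molecules moved and turned freely, one unit does so at the saddle point, and the rest has become vibration. 129 of this class's steps give a median correction of +11.1 kcal/mol; their middle four fifths span +9.9 kcal/mol to +12.4 kcal/mol; the step told here lies inside that range. To estimate a further step of this class, add 11.1 kcal/mol to its electronic barrier and expect to be within 1.3 kcal/mol, as for at least four in five counted steps. This step's own sum, 50.9 kcal/mol, misses the computed 51.4 kcal/mol by 0.5 kcal/mol: inside the margin. With the geometries unchanged, a better level, ωB97M-V/def2-TZVP, gives this step an electronic barrier of 51.8 kcal/mol.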